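The bonds to be made in `Br[C:5]#[N+:8][O-:3].Cc1ccc(/[CH:2]=[CH:7]/C)cc1>>Cc1ccc([C@H:2]2[C:5](Br)=[N:8][O:3][C@@H:7]2C)cc1` are C5-C2 and O3-C7. On the left, C5 carries the bromine and is bonded to N8, and N8 is bonded to O3. C2 and C7 are the two alkene carbons: C2 bears the benzene ring with its methyl group, and C7 bears a methyl group of its own. C5-N8 is drawn triple among the reactants and double in the product, and C2-C7 drops to a single bond. C5 and O3 are the two ends of a three-atom chain, C2 and C7 the two ends of the alkene, so closing both new bonds gives a ring of five atoms: C2, C5, N8, O3 and C7. As drawn, from left to right, this step is a 1,3-dipolar cycloaddition of a nitrile oxide to an alkene.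

At the saddle point the reacting atoms form a ring of five atoms. That saddle point and the minima on both sides were optimised at B3LYP-D3(BJ)/def2-SVP in the gas phase, and every other level here is a single point on those structures. How high is the barrier at the level of the optimisation? How far does the number differ from one level to the next, and what does each level give for the reaction energy? What follows is electronic energy at B3LYP-D3(BJ)/def2-SVP in the gas phase, with each barrier counted from the complex of the two partners, wherever nothing else is named. The calculation gives a barrier of 12.4 kcal/mol above the complex of the two partners, in electronic energy at B3LYP-D3(BJ)/def2-SVP in the gas phase. The path as a whole has a reaction energy of -41.8 kcal/mol between the minima at the two ends of the path, in electronic energy at B3LYP-D3(BJ)/def2-SVP in the gas phase.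

The dispersion term is the next thing to examine. At B3LYP-D3(BJ)/def2-SVP, in electronic energy, the D3(BJ) dispersion term lowers the barrier, counted from the complex of the two partners, by 1.5 kcal/mol. The single point with that term left out carries a barrier of 13.9 kcal/mol above the complex of the two partners, in electronic energy at B3LYP/def2-SVP//B3LYP-D3(BJ)/def2-SVP in the gas phase. For the whole step it has a reaction energy of -40.8 kcal/mol between the minima at the two ends of the path, in electronic energy at B3LYP/def2-SVP//B3LYP-D3(BJ)/def2-SVP in the gas phase.

A change of basis set comes next, and one single point returns a barrier of 11.3 kcal/mol above the complex of the two partners, in electronic energy at B3LYP/6-31G(d)//B3LYP-D3(BJ)/def2-SVP in the gas phase. The whole step there comes to a reaction energy of -46.8 kcal/mol between the minima at the two ends of the path, in electronic energy at B3LYP/6-31G(d)//B3LYP-D3(BJ)/def2-SVP in the gas phase. From B3LYP-D3(BJ)/def2-SVP to B3LYP/6-31G(d)//B3LYP-D3(BJ)/def2-SVP the barrier, counted from the complex of the two partners, falls by 1.1 kcal/mol; both barriers are in electronic energy in the gas phase. A further basis set yields a barrier of 12.7 kcal/mol above the complex of the two partners, in electronic energy at B3LYP-D3(BJ)/def2-TZVP//B3LYP-D3(BJ)/def2-SVP in the gas phase. Over the whole step it yields a reaction energy of -40.3 kcal/mol between the minima at the two ends of the path, in electronic energy at B3LYP-D3(BJ)/def2-TZVP//B3LYP-D3(BJ)/def2-SVP in the gas phase. From B3LYP-D3(BJ)/def2-SVP to B3LYP-D3(BJ)/def2-TZVP//B3LYP-D3(BJ)/def2-SVP the barrier, counted from the complex of the two partners, moves by 0.3 kcal/mol: the two values count as about the same; both barriers are in electronic energy in the gas phase.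

A different functional closes the series, with a barrier of 15.0 kcal/mol above the complex of the two partners, in electronic energy at M06-2X/6-31G(d)//B3LYP-D3(BJ)/def2-SVP in the gas phase. Its figure for the whole step is a reaction energy of -55.1 kcal/mol between the minima at the two ends of the path, in electronic energy at M06-2X/6-31G(d)//B3LYP-D3(BJ)/def2-SVP in the gas phase. From B3LYP-D3(BJ)/def2-SVP to M06-2X/6-31G(d)//B3LYP-D3(BJ)/def2-SVP the barrier, counted from the complex of the two partners, rises by 2.6 kcal/mol; both barriers are in electronic energy in the gas phase. Outside that comparison, ωB97M-V/def2-TZVP, which benchmarks usually find more accurate, gives this step a reaction energy of -52.1 kcal/mol on the same geometries.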